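Take `[H]/N=[C:5](/[N:8]=[CH:1]\C)[N:12](C)N>>C[CH:1]([N:8]=[C:5]=N)[N:12](C)N`, the first reaction, and `C[C:2]1([C:4](N)=[CH2:9])C[N:7]1[CH3:10]>>C/[C:2](C[N:7]=[CH2:10])=[C:4](/N)[CH3:9]`, the second reaction. A sceptic counts atoms on both sides of each arrow ahead of anything else, and the count comes out even: eight heavy atoms left and right in each, with the same hydrogens on both sides.

Start with the first reaction and trust nothing but the drawing. Its reactant is built around one carbon, C5, and C5 is bonded to three nitrogens: an imino nitrogen with its own hydrogen, the nitrogen N8, and the nitrogen N12. N8 is joined by a double bond to C1, and C1 bears one hydrogen and a methyl group. N12 carries a methyl group and an amino group, and its bond to that amino group stands unchanged on both sides of the arrow. The molecule is an open chain with no ring anywhere.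

Now the arrow itself. In the product N12 sits on C1 and has left C5. Four bonds have to change to get there, and the drawing names them. N12-C1 forms and N12-C5 breaks. C1-N8 drops to a single bond, and C5-N8 rises to a double bond. That makes one bond made, one bond broken and two bonds that change their order while staying in place. All four changes fall on the atoms C1, C5, N8 and N12, and at the transition state these reacting atoms form a ring of four atoms. Walk round that ring and each neighbouring pair is one of the four changing bonds. N12 takes its methyl and amino groups with it, moving between two carbons that share the neighbour N8.

What is there at the end that was not there at the start? C5 has two double bonds, one to N8 and one to the imino nitrogen, and that unit is a carbodiimide. C1 has given up its double bond and is a saturated carbon with four different neighbours: a hydrogen, the methyl group, N8 and N12. The hydrogens stay put: the imino hydrogen, the hydrogen on C1, both methyl groups and the amino group stand on the same atoms left and right.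

The level is ωB97M-V/def2-TZVP on geometries from B3LYP-D3(BJ)/def2-SVP in the gas phase throughout; each barrier is counted from the minimum at the reactant end of the path. Zero-point and thermal terms come from a frequency calculation at B3LYP-D3(BJ)/def2-SVP, at 298.15 K. The barrier of the first reaction, kind by kind, in kcal/mol: 47.1 (electronic energy), 46.0 (with zero-point energy), 45.2 (enthalpy), 47.8 (free energy, harmonic, 1 atm), 47.1 (free energy, low modes after Grimme, 1 M).

Turn to the second reaction and begin again from the atoms. Its reactant has a three-membered ring, an aziridine, made of C2, N7 and one methylene carbon. C2 carries no hydrogen: besides its two ring bonds it has a methyl group and a bond to C4. C4 bears an amino group and is joined by a double bond to the methylene end C9, which makes the side chain an enamine. N7 bears a methyl group, the carbon of that group is C10, and H10 is one of its hydrogens.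

Six bonds change here. C9-H10 forms and C10-H10 breaks, and H10 travels from the methyl group on N7 to the methylene end at C9. C2-N7 breaks, and the three-membered ring opens in the same step. C10-N7 rises to a double bond, C4-C2 rises to a double bond, and C9-C4 drops to a single bond. That makes one bond made, two bonds broken and three bonds that change their order. At the transition state the reacting atoms form a ring of six atoms: H10, C10, N7, C2, C4 and C9. Read round in that sequence, each neighbouring pair is again one of the changing bonds.

The product has no ring at all. It is an open chain with two double bonds that the reactant lacks, one between N7 and C10 and one between C2 and C4. C9 has become a methyl group on C4, and the amino group stays on C4. C2 keeps its own methyl group and its bond to the former ring methylene, and that carbon stays bonded to N7.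

For the second reaction, in kcal/mol: 49.6 in electronic energy, 45.9 with zero-point energy, 45.5 as an enthalpy, 46.8 as a free energy (harmonic, 1 atm), 46.4 as a free energy (low modes after Grimme, 1 M).

Lay the nitrogen shift next to the ring opening and look at the atoms in the changing bonds: one or more of the bonds that form or break in the second reaction end at a hydrogen atom, in the first reaction none does; both start from one molecule and end as one; the two are paired because their electronic barriers lie within 5.0 kcal/mol, their heavy atoms within three, they share no molecule and are not of one class. Both drawings have a methyl group on a nitrogen and an amino group that stays where it is, and both products have a carbon-nitrogen double bond at a place where the reactant has a single one. The nitrogen shift runs from open chain to open chain; the ring opening starts from a three-membered ring. One reactant has four carbons and four nitrogens, the other six carbons and two nitrogens. At the transition state one path has a ring of four atoms, the other a ring of six. A drawing settles which bonds change, and the calculation has the rest.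

Moving the standard state from 1 atm to 1 M leaves both free-energy barriers as they are: in each reaction one species goes in and one saddle point comes out. The low modes' treatment after Grimme moves the first reaction's barrier by -0.7 and the second's by -0.4 kcal/mol in the last step, apart from the standard state.

In electronic energy the second reaction's barrier is the higher by 2.5 kcal/mol; in free energy (low modes after Grimme, 1 M) the two lie within 1.0 kcal/mol of each other: the gap has closed to within that mark. Zero-point energy gives +2.6, the step to enthalpy -0.4, the step to free energy +1.3 and the last step -0.3 kcal/mol to the first reaction's barrier less the second's: in sum +3.2 kcal/mol, from -2.5 kcal/mol in electronic energy to +0.7 kcal/mol in free energy (low modes after Grimme, 1 M); a plus raises the first reaction's barrier against the second's. The largest of the four parts is that of zero-point energy; that step leads in 74 of every 100 pairs of this kind (a hydrogen at the changing bonds in one reaction alone; both from one molecule to one) drawn as this one is, computed alike, in which one step leads at all. Zero-point energy shifts the second reaction's barrier by -3.7 and the first reaction's by -1.1 kcal/mol; 2.6 kcal/mol lies between the two steps, and the lower one is the second reaction's.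

In the second reaction C10-H10 sits on the methyl group of the ring nitrogen N7 as drawn. In the calculation, the first reaction has ten modes above 2,500 cm-1 in the reactant and ten at the saddle point; the second has twelve and eleven; in both the first count equals the number of bonds to hydrogen atoms; in the second reaction one bond to hydrogen breaks, C10-H10, and one such mode is missing at the saddle point; in the first reaction none breaks and none is missing. With the stretches of bonds to hydrogen sorted from everything else, the first reaction's zero-point step has -0.1 from the modes above 2,500 cm-1 and -1.0 kcal/mol from all other modes together, the second's -4.7 and +1.0 kcal/mol: the part of the modes above 2,500 cm-1 is the lower in the second reaction, by 4.6 kcal/mol. In the pair of the nitrogen shift and the ring opening, the zero-point step is the lower where a hydrogen is among the atoms whose bonds form or break, as in 79 of 100 pairs of this kind; here every pair of the kind is counted, whichever step leads, and only the two zero-point steps are compared. In the second reaction one stretch of a bond to hydrogen, a mode above 2,500 cm-1, is there in the reactant and not at the saddle point: that of the bond that breaks; its zero-point energy comes off the barrier; of the 4.6 kcal/mol that the modes above 2,500 cm-1 put between the two zero-point steps, all other modes together take back 2.0 kcal/mol.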